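What sits on the reacting atoms? The drawing has to answer that: `N1(C)C[C@@H](n2nc([c:5](c2C1=O)[O-:8])C(NCc1ccc(cc1)F)=O)C(C)C.c1(ccc([CH2:7][Br:9])cc1)F>>c1([CH2:7][O:8][c:5]2c(C(NCc3ccc(F)cc3)=O)nn3c2C(N(C)C[C@@H]3C(C)C)=O)ccc(cc1)F.[Br-:9]`. In the substrate, O8 carries the negative charge and sits on the ring carbon C5. Each of the two ring carbons next to C5 bears a carbonyl group, one within a second ring and the other in a side-chain amide. In the fluorobenzyl bromide, C7 is a methylene carbon that bears Br9 and a para-fluorophenyl ring. Which bonds must change? O8-C7 forms and C7-Br9 breaks.

The change drawn is an SN2 attack on an alkyl halide by an aryloxide.

The forecaster reasoned that the ring and the two carbonyl groups spread out the charge of O8. It expected some of that internal stabilization to be given up at the saddle point, and that should raise the barrier. The benzylic position should offset this by stabilizing the transition state. The forecaster expected a step only modestly exothermic, given the spread charge. A central transition state would follow from that.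

What does the saddle point look like, and against what should it be judged? The reactant side offers C7-Br9 at 1.98 Å at the reactant end. The computed saddle point shows an O8-C7 length of 2.03 Å and C7-Br9 at 2.57 Å in the transition state, with O8-C7-Br9 at 162° in the transition state. The ether on the product side shows O8-C7 measuring 1.46 Å at the product end. For the oxygen-carbon distance, the blind guess of 2.00 Å for O8-C7 at the saddle came out 0.03 Å too short. The forecast of 2.35 Å for C7-Br9 turned out 0.22 Å too short.

Distances alone leave open how much bonding is present. GFN2-xTB gave both the charges and the Wiberg bond orders. The saddle point carries an O8-C7 bond order of 0.32 at the saddle beside a C7-Br9 bond order of 0.42, along with a C5-O8 bond order of 1.28. Which partner gives electrons? The substrate has given up charge at the transition state, and the fluorobenzyl bromide has taken up charge at the transition state.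

That leaves the question of height, and a sceptic asks where the number comes from. The neural network potential OrbMol v2 yielded both energies and geometries. The measure is gas-phase electronic energy, from the complex of the two partners, unless said otherwise. The calculation shows a barrier of 15.6 kcal/mol. The blind forecast of 14.0 kcal/mol for the barrier turned out 1.6 kcal/mol too low. The barrier belongs to one starting conformer. The potential was trained to match ωB97M-V with def2-TZVPD.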